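In the diazo compound `COC(=O)[CH:4]=[N+:8]=[N-:5]`, carbon C4 carries the ester group and one hydrogen, and it is bonded to N8, which is bonded in turn to the terminal nitrogen N5. In the alkene `O=C(C(F)(F)F)[C:2]1=[CH:9]CCC1`, the double bond joins C2 and C9. C2 carries a carbonyl group that bears a trifluoromethyl group, and C9 carries one hydrogen. Both carbons belong to a five-membered carbon ring. The reaction as drawn is `COC(=O)[CH:4]=[N+:8]=[N-:5].O=C(C(F)(F)F)[C:2]1=[CH:9]CCC1>>COC(=O)[C@@H:4]1[N:8]=[N:5][C@@:2]2(C(=O)C(F)(F)F)CCC[C@@H:9]12`.

As drawn, from left to right, this step is a 1,3-dipolar cycloaddition of a diazo compound to an alkene.

Two bonds form, C4-C9 and N5-C2. C4-N8 drops to a single bond, and so does C9-C2. At the saddle point the reacting atoms form a ring of five atoms. The saddle point and the minima on both sides were optimised at B3LYP-D3(BJ)/def2-SVP, and each of the other levels is a single point on those structures. How high is the barrier at each level? How far apart do the levels place it, and what reaction energy does each one give?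

The setting, unless another is named: electronic energy, B3LYP-D3(BJ)/def2-SVP, the gas phase, with a barrier measured from the separated molecules. On the optimised structures, the calculation arrives at a 7.9 kcal/mol barrier above the separated molecules, in electronic energy at B3LYP-D3(BJ)/def2-SVP in the gas phase. A single point on these structures yields an 18.1 kcal/mol barrier above the separated molecules, in electronic energy at B3LYP/6-31G(d)//B3LYP-D3(BJ)/def2-SVP in the gas phase. A second single point, with another functional and another basis set, yields a 12.0 kcal/mol barrier above the separated molecules, in electronic energy at M06-2X/6-311+G(d,p)//B3LYP-D3(BJ)/def2-SVP in the gas phase.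

Now the reaction energies. For the optimised structures, the step comes out with a -24.1 kcal/mol reaction energy between the separate, relaxed molecules of the two sides, in electronic energy at B3LYP-D3(BJ)/def2-SVP in the gas phase. The first single point has a -15.5 kcal/mol reaction energy between the separate, relaxed molecules of the two sides, in electronic energy at B3LYP/6-31G(d)//B3LYP-D3(BJ)/def2-SVP in the gas phase. The second single point has a -28.5 kcal/mol reaction energy between the separate, relaxed molecules of the two sides, in electronic energy at M06-2X/6-311+G(d,p)//B3LYP-D3(BJ)/def2-SVP in the gas phase.

What remains is the size of the gap between levels for this one saddle point. For the first single point, with B3LYP-D3(BJ)/def2-SVP as the reference, B3LYP/6-31G(d)//B3LYP-D3(BJ)/def2-SVP gives a barrier, counted from the separated molecules, that is 10.2 kcal/mol higher, in electronic energy in the gas phase. For the second, with B3LYP-D3(BJ)/def2-SVP as the reference, M06-2X/6-311+G(d,p)//B3LYP-D3(BJ)/def2-SVP gives a barrier, counted from the separated molecules, that is 4.1 kcal/mol higher, in electronic energy in the gas phase.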